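In the step `O=CC1CC[C:6](=[O+:5][O-:3])[CH2:1]C1>>O=C[C@@H]1CC[C:6]([O:5][OH:3])=[CH:1]C1`, which bonds change between which atoms, and what margin belongs to the barrier of a further step of its class? The bond H1-O3 has to be made and the bond H1-C1 has to be broken. As drawn, from left to right, this step is a 1,4-shift of a hydrogen from the syn alkyl group of a carbonyl oxide to its end oxygen. The reactant is a six-membered carbocycle with a formyl group on one ring carbon and the carbonyl oxide unit at the ring position opposite it. In that unit, C6 is doubly bonded to O5, which bears the positive formal charge and is singly bonded to O3, which bears the negative one. C1 is a ring methylene directly bonded to C6, and it carries H1 and one further hydrogen. In the same step, C1-C6 rises to a double bond and C6-O5 drops to a single bond. The product is a neutral cyclohexene with a hydroperoxide group on C6, where O3 now bears the former H1, and C1 is left with one hydrogen.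

Both barriers start from the reactant at its lowest located minimum; B3LYP-D3(BJ)/def2-SVP, gas phase, is the level of geometries, harmonic frequencies and energies alike; in this class one molecule passes through the saddle point. A barrier with zero-point energy is the electronic barrier plus the change in the energy that vibrations retain at absolute zero. The electronic barrier of this step, 15.2 kcal/mol, becomes 12.3 kcal/mol with zero-point energy: the correction amounts to -2.9 kcal/mol. 63 steps counted for the class: a median correction of -2.7 kcal/mol, four in five between -3.1 kcal/mol and -2.4 kcal/mol; this step's correction lies inside that range. For a further step of the class: its electronic barrier less 2.7 kcal/mol, margin 0.4 kcal/mol: enough in at least four of five counted steps. Here: 15.2 kcal/mol less 2.7 kcal/mol leaves 12.5 kcal/mol, against 12.3 kcal/mol computed: 0.2 kcal/mol apart, inside the margin.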